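As drawn, `c1ccc([C:2]2=[CH:3]C[CH:8]=[CH:7]2)cc1.CC(=O)[C:5]#[CH:4]>>CC(=O)[C:5]1=[CH:4][C@H:8]2C[C@@H:3]1[C:2](c1ccccc1)=[CH:7]2` puts a phenyl group on C2 and an acetyl group on C5. C2 stands next to C3, one end of the diene C3, C2, C7, C8 in the five-membered ring. C5 is an alkyne carbon, and its partner C4 carries a hydrogen.

Two bonds form, C8-C4 and C3-C5. C2-C3 and C8-C7 drop to single bonds, and C7-C2 rises to a double bond. The triple bond C4-C5 becomes a double bond.

As drawn, from left to right, this step is a Diels-Alder reaction with an alkyne as the dienophile.

Turning an acyl group about its bond to the alkyne carbon can give more than one saddle point, and only one of them is given here, so its barrier is not shown to be the lowest; in a check of twelve reactions of ester and ketone alkynes (b3lyp-d3bj with def2-svp, three starts each, one group turned) two or three were found, the next about as high as the lowest on ten.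

How high is the barrier, and what does the reaction give? The forecaster reasoned that the ring locks the diene in its reactive shape. The acetyl group on C5 was expected to lower the empty orbital of the alkyne, and the phenyl group on C2 should raise the filled orbital of the diene. The forecaster judged this orientation a mismatch, and it expected a cost from C3 bonding to the acetyl-bearing C5. The activated alkyne was thought to keep that penalty in check.

For the reaction energy, the forecaster reasoned that trading pi bonds for sigma bonds should pay strongly. The bridged bicyclic product was expected to take back part of that gain. The phenyl group should lose its conjugation with C3, while the acetyl group should keep conjugation with the C4-C5 double bond.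

What, then, is the barrier? For the calculation, unless the sentence names something else, read every energy as electronic energy at ωB97M-V/def2-TZVP on geometries from B3LYP-D3(BJ)/def2-SVP in the gas phase and every barrier as measured from the separated molecules. The calculation gives a 13.6 kcal/mol barrier above the separated molecules, in electronic energy at ωB97M-V/def2-TZVP//B3LYP-D3(BJ)/def2-SVP in the gas phase. The blind forecast of 19.0 kcal/mol for the barrier in electronic energy above the separated molecules at ωB97M-V/def2-TZVP//B3LYP-D3(BJ)/def2-SVP in the gas phase proved 5.4 kcal/mol too high.

What becomes of that number as the kind of energy changes? Zero-point energy comes next, with a 14.9 kcal/mol barrier above the separated molecules, in electronic energy with zero-point energy at ωB97M-V/def2-TZVP//B3LYP-D3(BJ)/def2-SVP in the gas phase. Enthalpy stands at a 14.5 kcal/mol barrier above the separated molecules, in enthalpy at ωB97M-V/def2-TZVP//B3LYP-D3(BJ)/def2-SVP in the gas phase. The harmonic treatment of free energy brings a 27.4 kcal/mol barrier above the separated molecules, in free energy (harmonic, 1 atm) at ωB97M-V/def2-TZVP//B3LYP-D3(BJ)/def2-SVP in the gas phase.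

The treatment of low modes after Grimme gives each vibration an entropy between that of a harmonic oscillator and that of a free rotor, closer to the rotor the softer the vibration, while zero-point energy and enthalpy stay harmonic. That treatment brings a 28.5 kcal/mol barrier above the separated molecules, in free energy (low modes after Grimme, 1 atm) at ωB97M-V/def2-TZVP//B3LYP-D3(BJ)/def2-SVP in the gas phase.

The standard state remains. The harmonic treatment now has a 25.5 kcal/mol barrier above the separated molecules, in free energy (harmonic, 1 M) at ωB97M-V/def2-TZVP//B3LYP-D3(BJ)/def2-SVP in the gas phase. The low-mode treatment has a 26.6 kcal/mol barrier above the separated molecules, in free energy (low modes after Grimme, 1 M) at ωB97M-V/def2-TZVP//B3LYP-D3(BJ)/def2-SVP in the gas phase.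

From where is the barrier counted? The complex of the two partners is the other zero, with a 20.7 kcal/mol barrier above the complex of the two partners, in electronic energy at ωB97M-V/def2-TZVP//B3LYP-D3(BJ)/def2-SVP in the gas phase. Free energy from this zero appears as a 22.8 kcal/mol barrier above the complex of the two partners, in free energy (harmonic, 1 M) at ωB97M-V/def2-TZVP//B3LYP-D3(BJ)/def2-SVP in the gas phase. As for the distance between the two zeros, counted from the complex of the two partners the barrier in electronic energy at B3LYP-D3(BJ)/def2-SVP in the gas phase is 8.9 kcal/mol higher than counted from the separated molecules. The depth of the complex is no sharp number here: in a double-zeta basis close partners borrow each other's basis functions, and that lowers both the complex and the transition state by a few kcal/mol against the separated molecules.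

Where does the step lead? The separate molecules differ by a -43.9 kcal/mol reaction energy between the separate, relaxed molecules of the two sides, in electronic energy at ωB97M-V/def2-TZVP//B3LYP-D3(BJ)/def2-SVP in the gas phase. The blind forecast of -36.0 kcal/mol for the reaction energy in electronic energy between the separate, relaxed molecules of the two sides at ωB97M-V/def2-TZVP//B3LYP-D3(BJ)/def2-SVP in the gas phase proved 7.9 kcal/mol too high. The path itself spans a -33.4 kcal/mol reaction energy between the minima at the two ends of the path, in electronic energy at ωB97M-V/def2-TZVP//B3LYP-D3(BJ)/def2-SVP in the gas phase. Beside it stands a -33.2 kcal/mol reaction energy between the minima at the two ends of the path, in electronic energy at B3LYP-D3(BJ)/def2-SVP in the gas phase.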